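How high is the barrier for this step? Begin with the drawing: `[Pd+:6](<-[P:3](C(C)(C)C)(C(C)(C)C)C(C)(C)C)([c:4]1c(c(F)ccc1)C(=O)N(Cc1nnc(o1)-c1ccco1)C)<-[OH:5][B-:2]1([c:1]2ccc(F)cc2)OCCO1>>[Pd:6]([c:1]1ccc(cc1)F)([c:4]1cccc(F)c1C(=O)N(C)Cc1oc(-c2ccco2)nn1)(<-[OH:5][B:2]1OCCO1)<-[P:3](C(C)(C)C)(C(C)(C)C)C(C)(C)C`. The step is an aryl transfer from boron to palladium (a transmetalation). All the figures you meet below share one origin. Both energies and geometries were obtained with a neural network potential, OrbMol v2. What sits on palladium at the start? Pd6 carries a positive charge and holds three partners: P3, the aryl carbon C4 and the hydroxyl oxygen O5. P3 belongs to tri-tert-butylphosphine. The ring of C4 bears an amide on the neighbouring carbon and a fluorine next to that amide. The amide nitrogen carries a methyl group and a methylene group, and the methylene leads to a five-membered ring with two nitrogens and one oxygen, which in turn carries a furan. What sits on boron? B2 carries a negative charge and four bonds: to O5, to the two oxygens of a five-membered ring, and to C1 of a fluorophenyl group. The drawing leaves it out, but C1 bridges B2 and Pd6 from the start. C1 leaves B2 for Pd6. B2 ends with three oxygens around it, and Pd6 ends with four partners.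

The forecaster began from a cationic palladium centre with the boronate tethered through the hydroxyl bridge and the ipso carbon already leaning on the metal, and judged much of the approach complete. It reasoned that a strong carbon donor on an electron-rich boron, facing an electrophilic metal, would meet little resistance. Against that it set the tension of the four-membered ring through Pd6, O5, B2 and C1, along with the phosphine's bulk pressing the two aryl groups into neighbouring sites, and it settled on a barrier of moderate size. At the transition state it pictured C1 well on its way to Pd6 and the bond to B2 clearly stretched, a moderately early-to-central passage. It called the step downhill, as charge separation collapsed in the gas phase, boron became neutral and three-coordinate with help from its oxygens, and a strong palladium-carbon bond formed. Part of that gain, it thought, was lost to a weak dative bond from O5, a poor donor opposite C4, and to congestion in the diaryl product.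

Now turn from the forecast to the calculation. The potential aims to copy ωB97M-V/def2-TZVPD. What does the saddle point look like? At the transition state C1 stands opposite P3, and O5 opposite C4. The angle C4-Pd6-O5 reads 161° at the transition state, against 166° in the first minimum and 163° in the second minimum. Follow the two bonds that change partners. Pd6-C1 reads 2.15 Å at the saddle, against 2.36 Å in the first minimum and 2.03 Å in the second minimum. Your first verdict: the forecast of 2.20 Å for the forming bond at the transition state was 0.05 Å too long. C1-B2 runs from 1.64 Å in the first minimum to 1.92 Å in the transition state. The second verdict: on the breaking bond at the saddle point the forecaster offered 1.95 Å, which is 0.03 Å too long. What happens around boron? B2-O5 is 1.55 Å in the first minimum, 1.46 Å at the transition state and 1.38 Å in the second minimum. The total of the angles between the oxygens at B2 goes from 326° in the first minimum to 339° in the transition state and to 360° in the second minimum. Does the other aryl group take part? Pd6-C4 stays at 1.97 Å throughout. The angle Pd6-C1-B2 is 86° in the first minimum and 77° in the transition structure.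

This is a single step of the cycle, from a complex treated as already formed. With that frame in view, return to the opening question. Barriers start from the starting form, in gas-phase electronic energy, unless noted. The answer is a barrier of 5.8 kcal/mol in electronic energy. The barrier rests on a single initial conformer. Set the forecast beside it: the forecast of 10.0 kcal/mol for the barrier in electronic energy turned out 4.2 kcal/mol too high. With vibrations counted, the step costs 4.3 kcal/mol as the free energy of activation at 298 K (Grimme's treatment of low modes). Where does the step end? Counted from the start, the final form is 7.0 kcal/mol lower in electronic energy. In free energy at 298 K, end minus start is -10.6 kcal/mol. The final form faces 12.8 kcal/mol in electronic energy for the reverse step. And the last verdict? The guess for end minus start in electronic energy, -14.0 kcal/mol, proved 7.0 kcal/mol too low.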